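We start with the reactant side as drawn: an allylic alcohol whose carbinol carbon carries a vinyl group on one hand and, on the other, an alkene carbon bearing an aminomethyl group and a terminal methylene. Here is the whole change: `C=[CH:6][CH:4]([OH:1])[C:8](CN)=[CH2:2]>>C=[CH:6][C:8](CN)([CH3:2])[CH:4]=[O:1]`. Two bonds form, C2-H1 and C8-C6, and two bonds break, O1-H1 and C4-C6, and the reacting atoms form a ring of six atoms at the transition state.

Reactant end of the path, transition state, product end: in that order, the named atoms' IAO charges, at B3LYP-D3(BJ)/def2-SVP, in e: H1 0.34, 0.22, 0.13; O1 -0.53, -0.63, -0.37; C4 0.10, 0.12, 0.26; C6 -0.11, -0.11, -0.13; C8 -0.01, 0.16, -0.03; C2 -0.32, -0.43, -0.38.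

C8 is the substituted alkene carbon that holds the aminomethyl group, and O1 is the hydroxyl oxygen that ends as the aldehyde oxygen; at the transition state C8 is more positive than at the reactant end of the path, by 0.17 e, and than at the product end, by 0.19 e; at the transition state O1 is more negative than at the reactant end of the path, by 0.10 e, and than at the product end, by 0.26 e.

Bond by bond, the Wiberg order (IAO basis, at B3LYP-D3(BJ)/def2-SVP) at the reactant end of the path, the transition state, the product end: C2-H1 0.01, 0.66, 0.96; C8-C6 0.01, 0.10, 0.99; O1-H1 0.86, 0.22, 0.00; C4-C6 0.99, 0.89, 0.02; C4-O1 0.97, 1.17, 1.93; C8-C2 1.91, 1.32, 0.99.

O1-H1 is the hydroxyl bond of the drawing, and C8-C6 is the link that attaches the vinyl carbon to the quaternary centre of the aldehyde; at the transition state O1-H1, which breaks, has gone through 75% of its change in bond order, the most among the bonds that form or break, and C8-C6, which forms, through 9%, the least.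

Over the bonds that form or break (C2-H1, C8-C6, O1-H1 and C4-C6), and not over those that only change their order, the synchronicity at the transition state comes to 0.49; at 1 all of them would have gone through the same share of their change in bond order.

The transition state has a single imaginary frequency of 1009i cm-1; of the stretching of the four forming and breaking bonds in that mode O1-H1 makes up the largest share, 80%.

The Wiberg orders of an atom's own changing bonds, summed at the reactant end of the path, then at the transition state, then at the product end: C8 (C8-C6 and C8-C2): 1.92, 1.42, 1.98, with its lowest value at the transition state; O1 (O1-H1 and C4-O1): 1.83, 1.39, 1.93, with its lowest value at the transition state.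

Of every 100 labelled carbon and hydrogen atoms, in the steps computed for this set as this one was, that have two or more changing bonds and are more positive at the transition state than at either end of the path, the sum of these bonds' orders is lowest at the transition state, by 0.10 or more against both ends, in 84, neither lowest nor highest by that much in 15, and highest in 1; C8 is one of the 84 with the lowest sum at the transition state.

For the migration of the vinyl group and the passage of H1 from oxygen to the methylene carbon in the same step, we read from the calculation a barrier in electronic energy above the minimum at the reactant end of the path at ωB97M-V/def2-TZVP//B3LYP-D3(BJ)/def2-SVP in the gas phase that comes to 66.9 kcal/mol.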